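In `C=[C:1]([CH:5]=[CH2:6])[C:4](C)(C)[CH3:9]>>C[C:4](C)=[CH2:9].C=[C:1]=[CH:5][CH3:6]` the bond to be made is C6-H9, and the bonds to be broken are C9-H9 and C4-C1. In this step, as in every member of its class, a carbon-hydrogen bond forms, a carbon-carbon bond breaks, a carbon-hydrogen bond breaks, two carbon-carbon single bonds become double bonds and a carbon-carbon double bond becomes a single bond; the members are steps that start from one molecule, all from two public data sets and recomputed here. Of a structure only the changing bonds, and which of them have an atom in common, decide on membership; 10 non-hydrogen atoms is the largest member's size. The reactant is a diene with a tert-butyl group on its inner carbon C1. C1 bears no hydrogen and has three carbon neighbours: a methylene end joined by a double bond, C5 joined by a single bond, and the quaternary carbon C4. C5 bears one hydrogen and is doubly bonded to C6, the methylene end of the vinyl branch. C4 carries two methyl groups beside the methyl carbon C9, and H9 is one of the three hydrogens on C9. C9 and C6 stand four bonds apart along the chain C9, C4, C1, C5, C6. At the saddle point the reacting atoms form a ring of six atoms, closed by H9 between C9 and C6. The carbon skeleton parts at C4-C1 into two molecules. C4-C9 rises to a double bond in one product, isobutene, where C9 is now a methylene end. C1-C5 rises to a double bond and C5-C6 drops to a single bond in the other product, methylallene, where C1 stands between two double bonds and C6 is a methyl group holding the former H9. Geometries from B3LYP-D3(BJ)/def2-SVP; on them electronic energies in the gas phase, barriers from the minimum at the reactant end of the path. Between M06-2X/def2-TZVP and ωB97M-V/def2-TZVP this step's barrier moves by +1.7 kcal/mol: from 72.1 kcal/mol to 73.8 kcal/mol. Its class, 50 steps computed alike, has a median of +1.3 kcal/mol for that change, with eight of ten from -0.1 kcal/mol to +2.0 kcal/mol: this step lies inside that span. The class moves by +1.3 kcal/mol in the median, by less than its allowance; on a single step the median may help or not; for a next step of this class computed alike, add the class's median to its barrier at M06-2X/def2-TZVP and allow 1.4 kcal/mol either way for the barrier at ωB97M-V/def2-TZVP: of the steps counted, eight of ten or more bear that out. If nothing is added, this step's barrier at M06-2X/def2-TZVP is 1.7 kcal/mol off the one at ωB97M-V/def2-TZVP; the class's median added gives a sum of 73.4 kcal/mol, 0.4 kcal/mol away: within the allowance. This step is one of the 50 steps counted.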